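Seeing `C[N:5]([N:8]=[CH2:4])[CH:3]=O` beside `C[N-:5][N+:8]([CH:3]=O)=[CH2:4]`, the forecaster thought of a shift of the formyl group from one nitrogen to its neighbour. As drawn, C3 is the formyl carbon. In the reactant it is bonded to N5, which also bears a methyl group and is joined to N8. N8 carries the double bond to the methylene carbon C4. In the product the formyl carbon stands on N8, which now has a formal positive charge, and N5 has a formal negative charge. The bond C3-N8 forms and the bond N5-C3 breaks.

The forecaster pictured the migrating carbon bridging both nitrogens on the way across. It reasoned that giving up the old bond would cost the conjugation between the lone pair on the amide nitrogen and the carbonyl group. It reasoned further that the lone pair of the other nitrogen would have to reach the carbonyl carbon from the side. The forecaster assumed that separated charges without a surrounding medium would make the product costly. The forecaster concluded that the barrier would be high and that the transition state would lie toward the product side. At that point the new bond was expected to be fairly short already, and the old one was expected to be stretched but still partly intact.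

The geometry of the saddle point comes before the energies. For the new bond, the optimised structure has C3-N8 at 1.61 Å at the transition state, against C3-N8 at 1.47 Å at the product end of the path. The blind forecast of 1.80 Å for C3-N8 at the transition state came out 0.19 Å too long. The old bond starts with N5-C3 at 1.40 Å at the reactant end of the path, and the saddle point shows N5-C3 at 1.77 Å at the transition state. On this second distance, the forecast of 1.92 Å for N5-C3 came out 0.15 Å too long, which counts as a hit.

How far the bonding has changed is a separate question from the distances, and it needs a convention: bond orders are Wiberg bond orders in the IAO basis and charges are IAO charges, at B3LYP-D3(BJ)/def2-SVP. By this count the calculation finds a C3-N8 bond order of 0.61 at the transition state and an N5-C3 bond order of 0.48. Expressed as progress, on average the two forming and breaking bonds stand at 63% of their change in bond order, with a synchronicity of 0.94 at the transition state. The double bond to the methylene carbon is drawn unchanged on both sides, and the computed structure has a C4-N8 bond order of 1.64 at the transition state. The charges can be followed atom by atom. N5 carries -0.06 e on N5 at the reactant end of the path and -0.23 e on N5 at the transition state. N8 carries -0.13 e on N8 at the reactant end of the path and 0.04 e on N8 at the transition state. As to the course of the path, the path has a single stage. Concerning the position of the saddle point along that path, the blind forecast that the transition state would be late holds: this is a late transition state.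

The energies remain, and they too need a convention: unless something else is named, an energy here is an electronic energy at ωB97M-V/def2-TZVP on geometries from B3LYP-D3(BJ)/def2-SVP in the gas phase, and a barrier is counted from the minimum at the reactant end of the path. Between its two ends the step has a reaction energy in electronic energy between the minima at the two ends of the path at ωB97M-V/def2-TZVP//B3LYP-D3(BJ)/def2-SVP in the gas phase that comes to 29.0 kcal/mol. The climb to the saddle point comes out as a 56.1 kcal/mol barrier in electronic energy above the minimum at the reactant end of the path at ωB97M-V/def2-TZVP//B3LYP-D3(BJ)/def2-SVP in the gas phase. The blind forecast of 39.0 kcal/mol for the barrier in electronic energy above the minimum at the reactant end of the path at ωB97M-V/def2-TZVP//B3LYP-D3(BJ)/def2-SVP in the gas phase came out 17.1 kcal/mol too low.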